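Let us start with what is on the board. The dipole is `[CH2:4]=[NH+:5][CH2-:8]`, and the alkene is `C/[CH:9]=[CH:2]\CC#N`. In the dipole, N5 stands between two carbons, drawn double to C4 and single to C8, and it carries a hydrogen and a formal positive charge. C8 carries the formal negative charge. C4 and C8 each bear hydrogens and no other group. In the alkene, C9 bears a methyl group and C2 bears a cyanomethyl group, and the two groups are drawn cis across the double bond. A methylene stands between C2 and the cyano group.

Now the whole change as we draw it: `[CH2:4]=[NH+:5][CH2-:8].C/[CH:9]=[CH:2]\CC#N>>C[C@@H:9]1[CH2:4][NH:5][CH2:8][C@@H:2]1CC#N`. Two bonds form, C4-C9 and C8-C2. C4-N5 drops to a single bond, and C9-C2 drops to a single bond. The product is a ring of five atoms, C4, N5, C8, C2 and C9, with the methyl group on C9 and the cyanomethyl group on C2.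

The fork lies in how the two molecules meet. Both paths make C4-C9 and C8-C2 and both lead to the same drawn product. What separates them is a name, endo for one and exo for the other. At each transition state the reacting atoms form a ring of five atoms.

With only the drawings in hand, what could separate the two? The forecaster reasoned that the hydrogen on N5 would be the decisive feature. It reasoned that the flexible cyanomethyl group could fold in the endo approach and bring its nitrile nitrogen close to that hydrogen. The forecaster pictured a weak electrostatic contact there that would help the endo transition state. The forecaster thought that the exo approach would offer no such contact. It judged that the relief gained in the exo approach would be small with C4 and C8 carrying no groups. The forecaster expected that the endo transition state would lie below the exo one by the amount of a single weak contact.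

We now need energies, and unless something else is named, an energy here is an electronic energy at ωB97M-V/def2-TZVP on geometries from B3LYP-D3(BJ)/def2-SVP in the gas phase and a barrier is counted from the separated molecules. On direction, the blind forecast that the endo path would have the lower barrier holds: the barrier in electronic energy above the separated molecules at ωB97M-V/def2-TZVP//B3LYP-D3(BJ)/def2-SVP in the gas phase on the exo path, -0.6 kcal/mol, is higher than that on the endo path, -3.5 kcal/mol. And on size, the blind forecast of 1.5 kcal/mol for the gap by which the endo path would lie below the other, both barriers taken in electronic energy above the separated molecules at ωB97M-V/def2-TZVP//B3LYP-D3(BJ)/def2-SVP in the gas phase, came out 1.4 kcal/mol too small, which counts as a hit.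

We put the two saddle points on one scale: the barrier in electronic energy above the separated molecules at ωB97M-V/def2-TZVP//B3LYP-D3(BJ)/def2-SVP in the gas phase of the exo path lies 2.9 kcal/mol above that of the endo path. The endo path is favoured over the exo path, of the paths computed.

Next we look at the transition states themselves. Charges are IAO charges and bond orders are Wiberg bond orders in the IAO basis, at B3LYP-D3(BJ)/def2-SVP. The transition state is early in both paths.

How do the two new bonds compare on each path? At the endo transition state, C4-C9 and C8-C2 are about equally far along, and C4-C9 and C8-C2 are about equally far along at the exo transition state.

We can lay the two saddle points next to each other on several counts at once: the two paths are about the same in the mean share of their change in bond order that the two forming bonds have made, the charge on C4, the charge on C8, the charge on C9, the charge on C2 and the synchronicity, all at the transition state.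

What of the product side, where both paths end in `C[C@@H]1CNC[C@@H]1CC#N`? The reaction energy in electronic energy between the separate, relaxed molecules of the two sides at ωB97M-V/def2-TZVP//B3LYP-D3(BJ)/def2-SVP in the gas phase on the endo path, -73.9 kcal/mol, and that on the exo path, -73.9 kcal/mol, are about the same.

A further pair of barriers belongs on the board: the barrier in electronic energy above the separated molecules at B3LYP-D3(BJ)/def2-SVP in the gas phase on the endo path, -6.6 kcal/mol, is lower than that on the exo path, -3.4 kcal/mol.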